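Let us start with the bookkeeping, and you can check it against `C1CCC([C:4]([S:3][CH2:2][CH:9]=[CH2:8])=[CH2:1])C1>>C1CCC([C:4](=[S:3])[CH2:1][CH2:8][CH:9]=[CH2:2])C1`. C1-C8 forms. S3-C2 breaks. Those are the two sigma changes, and the rest is a reshuffle of multiple bonds. C4-S3 rises to a double bond, and C2-C9 rises to a double bond. C1-C4 drops to a single bond, and C9-C8 drops to a single bond.

What does that do to the molecule? The reactant `[CH2:8]=[CH:9][CH2:2][S:3][C:4](=[CH2:1])C1CCCC1` carries an allyl group on sulfur, and the sulfur sits on a vinyl carbon, C4, which also bears the cyclopentyl ring. In the product `[CH2:2]=[CH:9][CH2:8][CH2:1][C:4](=[S:3])C1CCCC1` the allyl unit has turned round: it is now tied to C1 through C8, and C2 has become the free methylene end. Sulfur keeps only C4 as a neighbour. The cyclopentyl ring takes no part in any of this.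

How do the reacting atoms arrange themselves at the saddle point? C1, C4, S3, C2, C9 and C8 form a ring of six atoms there, in a chair shape. The saddle point and the minima on both sides were optimised at B3LYP-D3(BJ)/def2-SVP, and every other level you will hear today is a single point on those structures.

Now the questions. How high is the barrier at the level of the optimisation? What do the other two levels make of the same saddle point? And what does each say about the energy of reaction?

You need a convention before any energy: barriers are counted from the reactant at its lowest located minimum; unless something else is named they are given in electronic energy, in the gas phase, at B3LYP-D3(BJ)/def2-SVP.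

On to the barriers: the barrier in electronic energy above the reactant at its lowest located minimum in the gas phase, always with the saddle point and the minima on both sides as optimised at B3LYP-D3(BJ)/def2-SVP, comes to 18.0 kcal/mol at B3LYP-D3(BJ)/def2-SVP, 20.9 kcal/mol at PBE0-D3(BJ)/def2-TZVP and 24.9 kcal/mol at ωB97X-D/def2-TZVP.

Next, the reaction energies, in the same order of levels. For the level of the optimisation the result is a -7.2 kcal/mol reaction energy in electronic energy between the separate, relaxed molecules of the two sides at B3LYP-D3(BJ)/def2-SVP in the gas phase. The second level yields a -4.7 kcal/mol reaction energy in electronic energy between the separate, relaxed molecules of the two sides at PBE0-D3(BJ)/def2-TZVP//B3LYP-D3(BJ)/def2-SVP in the gas phase. With the third you get a -6.0 kcal/mol reaction energy in electronic energy between the separate, relaxed molecules of the two sides at ωB97X-D/def2-TZVP//B3LYP-D3(BJ)/def2-SVP in the gas phase.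

What remains is the shift of the barrier against the geometry's own level. For the second level, in electronic energy in the gas phase, the change from B3LYP-D3(BJ)/def2-SVP to PBE0-D3(BJ)/def2-TZVP//B3LYP-D3(BJ)/def2-SVP raises the barrier, counted from the reactant at its lowest located minimum, by 2.9 kcal/mol. For the third, in electronic energy in the gas phase, the change from B3LYP-D3(BJ)/def2-SVP to ωB97X-D/def2-TZVP//B3LYP-D3(BJ)/def2-SVP raises the barrier, counted from the reactant at its lowest located minimum, by 6.9 kcal/mol.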